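Let us start at the board with the methyl member: `C[C:4]#[C:6]C.C[S:9][OH:3]>>C/[CH:4]=[C:6](\C)[S@@:9](C)=[O:3]`. The alkyne `C[C:4]#[C:6]C` carries one methyl group on C4 and one on C6, and this same alkyne stands in all five members. Its partner `C[S:9][OH:3]` has S9 bound to a methyl group and to O3, and O3 carries H3. Across the arrow, the former H3 sits on C4, S9 sits on C6, and O3 stays on S9, drawn now with a double bond to the sulfur. So C4-H3 forms, C6-S9 forms, and O3-H3 breaks, all in the same step. Two of these three bonds run through H3, the third through S9. In the product, C4-C6 is drawn as a double bond. The alkyne is alike at both ends as drawn, so C4 and C6 differ only in what each receives: hydrogen on one, sulfur on the other.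

What varies is the group on S9. In the (trimethylsilyl)methyl member, `C[Si](C)(C)C[S:9][OH:3]`, S9 bears a methylene carbon, and the silicon with its three methyl groups stands on that carbon. The methyl member and this one therefore share a saturated carbon on S9. The other three put a benzene ring on S9. In the 4-bromophenyl member, `[OH:3][S:9]c1ccc(Br)cc1`, and the 4-methoxyphenyl member, `COc1ccc([S:9][OH:3])cc1`, the bromine or the methoxy group stands on the ring carbon opposite the sulfur. In the 2-fluorophenyl member, `[OH:3][S:9]c1ccccc1F`, the fluorine stands on the ring carbon next to the one bound to S9. So we have two groups as drawn, with one odd placement inside the second.

That leaves us with questions. How high is the barrier in each member? Do our two groups as drawn come apart in the energies? And which other quantity changes from member to member along with the barrier?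

Before we write any energy on the board, we fix our terms: the level is ωB97M-V/def2-TZVP//B3LYP-D3(BJ)/def2-SVP in the gas phase and the energies are given in electronic energy, unless something else is named; a barrier is counted from the separated molecules. The calculation lays the members out in rising order of the barrier in electronic energy above the separated molecules at ωB97M-V/def2-TZVP//B3LYP-D3(BJ)/def2-SVP in the gas phase: the 4-methoxyphenyl member, 15.6 kcal/mol, and the (trimethylsilyl)methyl member, 15.7 kcal/mol, and the 2-fluorophenyl member, 15.9 kcal/mol, and the 4-bromophenyl member, 15.9 kcal/mol, about the same; the methyl member, 17.0 kcal/mol. Across the five members we are looking at a range of 1.4 kcal/mol between the lowest and the highest value of the barrier in electronic energy above the separated molecules at ωB97M-V/def2-TZVP//B3LYP-D3(BJ)/def2-SVP in the gas phase in the series. We keep a second spread beside it, a range of 1.9 kcal/mol between the lowest and the highest value of the barrier in electronic energy above the separated molecules at B3LYP-D3(BJ)/def2-SVP in the gas phase in the series.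

Now one quantity at a time, and the reaction energy comes next. Across the series the calculation has the members in rising order of the reaction energy in electronic energy between the separate, relaxed molecules of the two sides at ωB97M-V/def2-TZVP//B3LYP-D3(BJ)/def2-SVP in the gas phase: the (trimethylsilyl)methyl member, -28.9 kcal/mol; the 4-methoxyphenyl member, -27.6 kcal/mol, and the methyl member, -27.6 kcal/mol, and the 4-bromophenyl member, -27.4 kcal/mol, and the 2-fluorophenyl member, -27.1 kcal/mol, about the same.

Then the saddle point itself. S9 has to reach C6, so we ask how long that distance is in each member. The optimised structures line up in rising order of the length of C6-S9 at the transition state: the methyl member, 2.39 Å, and the (trimethylsilyl)methyl member, 2.40 Å, about the same; the 4-methoxyphenyl member, 2.44 Å, and the 2-fluorophenyl member, 2.46 Å, and the 4-bromophenyl member, 2.46 Å, about the same.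

Now the hydrogen, which passes from O3 to C4. We write down one member from each group on the board, and then a third. In the methyl member we find C4-H3 measuring 1.42 Å at the transition state of the methyl member, with O3-H3 measuring 1.18 Å. The 4-bromophenyl member has C4-H3 measuring 1.37 Å at the transition state of the 4-bromophenyl member, with O3-H3 measuring 1.23 Å. And the 4-methoxyphenyl member has C4-H3 measuring 1.39 Å at the transition state of the 4-methoxyphenyl member, with O3-H3 measuring 1.21 Å.

We turn to bond orders next, and we fix that term as well: by bond order is meant the Wiberg bond order in the IAO basis, at B3LYP-D3(BJ)/def2-SVP. Where on the path does the saddle point stand? The calculation places it plainly: the transition state is central in all five members. What share of the change has been made by then? For the methyl member, on average the three forming and breaking bonds stand at 42% of their change in bond order at the transition state of the methyl member. For the 4-methoxyphenyl member, on average the three forming and breaking bonds stand at 41% of their change in bond order at the transition state of the 4-methoxyphenyl member.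

How evenly do the three bonds change? Here we can put one member of each group side by side, with a synchronicity of 0.98 at the transition state of the methyl member and a synchronicity of 0.95 at the transition state of the 4-bromophenyl member.

Last, do particular pairs of bonds stand level in a single member? At the transition state of the 4-methoxyphenyl member, O3-H3 and C6-S9 are about equally far along. O3-H3 and C4-H3 are about equally far along at the transition state of the 4-methoxyphenyl member. The hydrogen's two bonds can be checked in the group with the saturated carbon as well, where O3-H3 and C4-H3 are about equally far along at the transition state of the (trimethylsilyl)methyl member. Back on the ring side, at the transition state of the 4-bromophenyl member, O3-H3 and C4-H3 are about equally far along.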